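I start with what is drawn. The reactant is `O=[C:2](O)[CH:6](O)[C-:7]=[NH2+:4]`. C6 carries a hydrogen and a hydroxyl group. On one side of C6 sits C2, the carbon of the carboxylic acid group. On the other side sits C7, drawn with a negative formal charge and a double bond to N4, which bears two hydrogens and a positive formal charge. C7 has only two neighbours, C6 and N4.

Now the product, `O=[C:2](O)/[C:7]([NH2:4])=[CH:6]\O`. The acid carbon C2 is attached to C7. C6 keeps its hydrogen and its hydroxyl group. N4 is a plain amino group, and the formal charges are gone.

So the acid group moves from one carbon to its neighbour. C2-C6 breaks. C2-C7 forms. C7-C6 rises to a double bond. C7-N4 drops to a single bond. I commit to that reading: a shift of the whole carboxylic acid group across the C6 to C7 link. At the saddle point the reacting atoms C2, C6 and C7 form a ring of three atoms.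

Next I need an energy, and an energy needs a convention. Here energies are given in electronic energy at B3LYP-D3(BJ)/def2-SVP in the gas phase, unless something else is named, and a barrier is counted from the minimum at the reactant end of the path. The saddle point and the minima on both sides were optimised at B3LYP-D3(BJ)/def2-SVP; each other level is a single point on those structures.

What is open? How does the barrier move when the level changes while the structures stay? Which way does each change go? How does the reaction energy respond?

I take the shifts one level at a time. For the nearest relative by name, in electronic energy in the gas phase, the change from B3LYP-D3(BJ)/def2-SVP to B3LYP/def2-SVP//B3LYP-D3(BJ)/def2-SVP moves the barrier, counted from the minimum at the reactant end of the path, by 0.3 kcal/mol, which counts as about the same. I move on to the next name, and the calculation shows that in electronic energy in the gas phase, the change from B3LYP-D3(BJ)/def2-SVP to M06-2X/def2-TZVP//B3LYP-D3(BJ)/def2-SVP raises the barrier, counted from the minimum at the reactant end of the path, by 1.7 kcal/mol. For the remaining level, in electronic energy in the gas phase, the change from B3LYP-D3(BJ)/def2-SVP to ωB97M-V/def2-TZVP//B3LYP-D3(BJ)/def2-SVP raises the barrier, counted from the minimum at the reactant end of the path, by 3.3 kcal/mol.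

Now the heights themselves, in the same order. The calculation shows that, keeping the structures of the saddle point and of the minima on both sides as B3LYP-D3(BJ)/def2-SVP gave them, the barrier in electronic energy above the minimum at the reactant end of the path in the gas phase is 26.0 kcal/mol at B3LYP-D3(BJ)/def2-SVP, 25.6 kcal/mol at B3LYP/def2-SVP, 27.7 kcal/mol at M06-2X/def2-TZVP and 29.2 kcal/mol at ωB97M-V/def2-TZVP.

Then the other end of the path. At the geometry's own level the calculation gives a reaction energy of -44.6 kcal/mol in electronic energy between the minima at the two ends of the path at B3LYP-D3(BJ)/def2-SVP in the gas phase. The next level yields a reaction energy of -44.4 kcal/mol in electronic energy between the minima at the two ends of the path at B3LYP/def2-SVP//B3LYP-D3(BJ)/def2-SVP in the gas phase. After that the calculation gives a reaction energy of -39.9 kcal/mol in electronic energy between the minima at the two ends of the path at M06-2X/def2-TZVP//B3LYP-D3(BJ)/def2-SVP in the gas phase. The remaining single points give a reaction energy of -38.2 kcal/mol in electronic energy between the minima at the two ends of the path at ωB97M-V/def2-TZVP//B3LYP-D3(BJ)/def2-SVP in the gas phase.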